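`c1ccc([N+:1](=[CH2:6])[O-:2])cc1.N#C/[CH:5]=[CH:3]/C#N`

Which bonds have to be made and broken here, and where do C6-C5 and O2-C3 come into it? Read the drawing with me: `c1ccc([N+:1](=[CH2:6])[O-:2])cc1.N#C/[CH:5]=[CH:3]/C#N>>N#C[C@H:5]1[CH2:6][N:1](c2ccccc2)[O:2][C@@H:3]1C#N`. The step drawn here, read from left to right, is a 1,3-dipolar cycloaddition of a nitrone to an alkene.

What do you have on the left? Two separate molecules. One of them, `[CH2:6]=[N+:1]([O-:2])c1ccccc1`, is the nitrone. Its carbon, C6, is a methylene end with two hydrogens, joined by a double bond to N1. N1 bears a phenyl ring and O2, and in the drawing N1 has a formal plus charge and O2 a formal minus charge. The other molecule, `N#C/[CH:5]=[CH:3]/C#N`, is the alkene. Its double bond joins C5 and C3, and it is drawn trans, with one hydrogen and one cyano group on each of these two carbons.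

And what stands on the right? One molecule, `N#C[C@H:5]1[CH2:6][N:1](c2ccccc2)[O:2][C@@H:3]1C#N`, holding a ring of five atoms: C5, C6, N1, O2 and C3. Which bonds are new? C6-C5 forms between the methylene end and one alkene carbon, and O2-C3 forms between the nitrone oxygen and the other alkene carbon. Which bonds are gone? No pair of atoms bonded on the left stands apart on the right. What you lose are two double bonds as such: C6-N1 drops to a single bond, and C5-C3 drops to a single bond. What has become of the formal charges? N1 and O2 are drawn neutral in the product. C5 and C3 are drawn there as stereocentres.

Both reaction energies are differences between the separate, relaxed molecules of the two sides, product side less reactant side; throughout this class two molecules become one; the geometries, the harmonic frequencies and the energies all come from one level, B3LYP-D3(BJ)/def2-SVP in the gas phase; 298.15 K, every species an ideal gas at 1 atm. This step's reaction energy: -29.5 kcal/mol in electronic energy, -12.7 kcal/mol in free energy; the correction is +16.8 kcal/mol. By itself the entropy term is +13.7 kcal/mol: of two molecules' translation and rotation only one molecule's is left in the product; the rest of the correction, +3.1 kcal/mol, is zero-point energy and thermal enthalpy. Whatever the class, over 22,021 computed steps in which two molecules become one, the largest with 28 non-hydrogen atoms, the corrections have their median at +18.1 kcal/mol; +16.1 kcal/mol to +19.7 kcal/mol holds four in five; so a step of no known class is estimated by its electronic reaction energy plus 18.1 kcal/mol, with 2.0 kcal/mol as the margin. The margin is too narrow for some kinds of joining, though, whose correction is only about 15 kcal/mol. Counting this class alone, 493 steps give a median correction of +17.5 kcal/mol, four in five between +16.6 kcal/mol and +18.5 kcal/mol; this step lies inside that range. To estimate the reaction energy in free energy of a further step of this class, add 17.5 kcal/mol to its electronic reaction energy and allow 1.0 kcal/mol, as far as that range reaches from the median; neither margin says how accurate a reaction energy is at this level: each measures the spread of the correction. On this step, by the count of molecules alone, -29.5 kcal/mol plus 18.1 kcal/mol gives -11.4 kcal/mol, 1.3 kcal/mol from the computed -12.7 kcal/mol: inside the count's margin of 2.0 kcal/mol. With the class's median instead, -29.5 kcal/mol plus 17.5 kcal/mol makes -12.0 kcal/mol, 0.7 kcal/mol away from the computed -12.7 kcal/mol, inside the class's margin of 1.0 kcal/mol; of the two the class's rule lands nearer.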